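In `CC(C)[C@:6]1(C)[O:9][O:8][O:1][CH2:3]1` a five-membered ring holds three oxygen atoms in a row, O9, O8 and O1, and two carbon atoms. C6 carries a methyl group and an isopropyl group and is bonded to O9. C3 is a methylene carbon bonded to O1. The whole step reads `CC(C)[C@:6]1(C)[O:9][O:8][O:1][CH2:3]1>>[O:1]=[CH2:3].CC(C)/[C:6](C)=[O+:9]/[O-:8]`. The ring opens at two places: C6-C3 breaks and O8-O1 breaks. What leaves on one side is `[CH2:3]=[O:1]`, in which O1-C3 rises to a double bond. On the other side stands `C/[C:6](=[O+:9]\[O-:8])C(C)C`, in which C6-O9 rises to a double bond, O9 is drawn with a positive formal charge and O8 with a negative one. The isopropyl and methyl groups stay on C6 throughout, and the methylene hydrogens stay on C3.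

The saddle point and the minima on both sides of it were optimised at B3LYP-D3(BJ)/def2-SVP; each further level enters as a single point on those structures. Two things are open. How high is the barrier for cleaving a carbon-carbon and an oxygen-oxygen bond in the same step? And by how much does that number differ from one level to another, for this one saddle point?

A convention comes before any energy: energies are given in electronic energy at B3LYP-D3(BJ)/def2-SVP in the gas phase, unless something else is named, and a barrier is counted from the reactant at its lowest located minimum.

The shifts are taken in the order of the level names, beginning with the geometry's own functional in the other basis set. Set against B3LYP-D3(BJ)/def2-SVP, B3LYP-D3(BJ)/def2-TZVP//B3LYP-D3(BJ)/def2-SVP moves the barrier, counted from the reactant at its lowest located minimum, by 0.2 kcal/mol, which counts as about the same, both in electronic energy in the gas phase. The next level keeps the basis set of the geometry: set against B3LYP-D3(BJ)/def2-SVP, PBE0-D3(BJ)/def2-SVP//B3LYP-D3(BJ)/def2-SVP raises the barrier, counted from the reactant at its lowest located minimum, by 3.6 kcal/mol, both in electronic energy in the gas phase. The remaining two levels share a functional and differ in basis set. For the one, set against B3LYP-D3(BJ)/def2-SVP, ωB97X-D/def2-SVP//B3LYP-D3(BJ)/def2-SVP raises the barrier, counted from the reactant at its lowest located minimum, by 5.3 kcal/mol, both in electronic energy in the gas phase. For the other, set against B3LYP-D3(BJ)/def2-SVP, ωB97X-D/def2-TZVP//B3LYP-D3(BJ)/def2-SVP raises the barrier, counted from the reactant at its lowest located minimum, by 6.0 kcal/mol, both in electronic energy in the gas phase.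

What these calculations show is limited to five levels and one ring cleavage; which of them stands closest to the true value is left open. In the same order of levels, the barrier in electronic energy above the reactant at its lowest located minimum in the gas phase, always with the saddle point and the minima on both sides as optimised at B3LYP-D3(BJ)/def2-SVP, comes to 15.1 kcal/mol at B3LYP-D3(BJ)/def2-SVP, 15.4 kcal/mol at B3LYP-D3(BJ)/def2-TZVP, 18.7 kcal/mol at PBE0-D3(BJ)/def2-SVP, 20.4 kcal/mol at ωB97X-D/def2-SVP and 21.1 kcal/mol at ωB97X-D/def2-TZVP.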